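The groups that sit on or next to the reacting atoms can be read off the reaction as drawn: `O=[N+]([O-])c1ccc([C:4]2=[CH:9][C@@H:8]3[C:2](C(F)(F)F)=[CH:5][C@H:10]2[C:11](=O)[O:7]3)cc1>>O=[C:11]=[O:7].O=[N+]([O-])c1ccc(-[c:4]2[cH:10][cH:5][c:2](C(F)(F)F)[cH:8][cH:9]2)cc1`. As drawn, from left to right, this step is a retro-Diels-Alder loss of carbon dioxide from the bicyclic adduct of a 2-pyrone and an alkyne. The reactant, `O=[C:11]1[O:7][C@@H:8]2[CH:9]=[C:4](c3ccc([N+](=O)[O-])cc3)[C@H:10]1[CH:5]=[C:2]2C(F)(F)F`, is a bicyclic lactone with two bridgehead carbons, C8 and C10, each bearing one hydrogen. C8 carries the ring oxygen O7 and C10 carries the carbonyl carbon C11, so each of the two bonds that break, C8-O7 and C10-C11, has a bridgehead at one end. Three bridges of two atoms join the bridgeheads. One is the lactone link through O7 and C11, and C11 also bears the carbonyl oxygen. The second runs from C8 through C9 to C4 and on to C10, with a double bond between C9 and C4; C9 bears a hydrogen and C4 bears the para-nitrophenyl group. The third runs from C8 through C2 to C5 and on to C10, with a double bond between C2 and C5; C2 bears the trifluoromethyl group and C5 a hydrogen. C10-C11 and C8-O7 break, and the lactone bridge leaves as carbon dioxide, `O=[C:11]=[O:7]`, in which O7-C11 rises to a double bond. The six carbons of the remaining ring make up the new benzene ring of `O=[N+]([O-])c1ccc(-[c:4]2[cH:10][cH:5][c:2](C(F)(F)F)[cH:8][cH:9]2)cc1`, in which C4 and C2 stand para to each other. In that ring C10-C5, C10-C4, C2-C8 and C8-C9, drawn single in the reactant, gain double-bond character, and C8 and C10 each bear a hydrogen and two ring neighbours. The geometries come from B3LYP-D3(BJ)/def2-SVP; the barriers, electronic energies in the gas phase, count from the reactant at its lowest located minimum. -0.6 kcal/mol: by so much this step's barrier moves from B3LYP/def2-SVP, 15.0 kcal/mol, to B3LYP-D3(BJ)/def2-SVP, 14.4 kcal/mol. The 357 steps of its class computed alike show -0.4 kcal/mol in the median for that change, eight of ten between -0.7 kcal/mol and -0.1 kcal/mol: this step lies inside that span. For a next step computed alike expect the barrier at B3LYP-D3(BJ)/def2-SVP within 0.3 kcal/mol of its barrier at B3LYP/def2-SVP plus the class's median: of the steps counted, eight of ten or more bear that out. This step's own two misses: 0.6 kcal/mol with nothing added, 0.2 kcal/mol with the median added (14.6 kcal/mol against 14.4 kcal/mol); the second is within the allowance. This step belongs to the 357 steps counted.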